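The question is how high the barrier of `N#CCC[CH2:8][N+:4]#[C-:3]>>N#CCC[CH2:8][C:3]#[N:4]` stands, and from where and at which level that number is counted.

As drawn, C8 is a methylene carbon that carries the isocyano group through N4. C3 is the terminal carbon of that group, with a formal negative charge beside the formal positive charge on N4. On its other side C8 is joined to two further methylene carbons, and the chain ends in a cyano group. In the product C8 is bonded to C3, N4 is the terminal atom, and the formal charges are gone. So C8-C3 forms and C8-N4 breaks, and the product carries a cyano group at each end of a chain of three methylene carbons.

The step drawn here, read from left to right, is a rearrangement of an isocyanide to a nitrile.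

The forecaster pictured C8 bridging C3 and N4 in a single concerted shift. It reasoned that C8 must keep bonding to both atoms of a short, strong triple bond as it swings across, and that this should make the shift costly. The forecaster judged that the far cyano group should have only a weak influence on C8 because two saturated carbons would separate them. It thought the net effect on the barrier should be neutral or a slight increase. The forecaster reasoned that the step should run downhill because a formally divalent carbon with separated charges would give way to a triple bond with no formal charges.

The level is ωB97M-V/def2-TZVP//B3LYP-D3(BJ)/def2-SVP in the gas phase and the energies are given in electronic energy, unless something else is named; a barrier is counted from the reactant at its lowest located minimum. The calculation finds a barrier in electronic energy above the reactant at its lowest located minimum at ωB97M-V/def2-TZVP//B3LYP-D3(BJ)/def2-SVP in the gas phase that comes to 37.9 kcal/mol. The blind forecast of 39.0 kcal/mol for the barrier in electronic energy above the reactant at its lowest located minimum at ωB97M-V/def2-TZVP//B3LYP-D3(BJ)/def2-SVP in the gas phase lies 1.1 kcal/mol over the calculated value and counts as a hit.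

For the overall step, the calculation gives a reaction energy in electronic energy between the separate, relaxed molecules of the two sides at ωB97M-V/def2-TZVP//B3LYP-D3(BJ)/def2-SVP in the gas phase that comes to -20.3 kcal/mol. On the energy of the two sides, the blind forecast of -22.0 kcal/mol for the reaction energy in electronic energy between the separate, relaxed molecules of the two sides at ωB97M-V/def2-TZVP//B3LYP-D3(BJ)/def2-SVP in the gas phase lies 1.7 kcal/mol under the calculated value and counts as a hit.

Only one molecule enters the step, and its path begins at a minimum. Taken from that end of the path, the climb comes out as a barrier in electronic energy above the minimum at the reactant end of the path at ωB97M-V/def2-TZVP//B3LYP-D3(BJ)/def2-SVP in the gas phase that comes to 37.9 kcal/mol.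

Turning to the level of theory, keeping the structures of the saddle point and of the minima on both sides as B3LYP-D3(BJ)/def2-SVP gave them, the barrier in electronic energy above the reactant at its lowest located minimum in the gas phase is 43.4 kcal/mol at B3LYP-D3(BJ)/def2-SVP, 39.0 kcal/mol at M06-2X/6-311+G(d,p), 39.2 kcal/mol at M06-2X/def2-TZVP, 39.8 kcal/mol at PBE0-D3(BJ)/def2-TZVP and 37.9 kcal/mol at ωB97M-V/def2-TZVP. Shift by shift, in electronic energy in the gas phase, the change from B3LYP-D3(BJ)/def2-SVP to M06-2X/6-311+G(d,p)//B3LYP-D3(BJ)/def2-SVP lowers the barrier, counted from the reactant at its lowest located minimum, by 4.5 kcal/mol. Next, in electronic energy in the gas phase, the change from B3LYP-D3(BJ)/def2-SVP to M06-2X/def2-TZVP//B3LYP-D3(BJ)/def2-SVP lowers the barrier, counted from the reactant at its lowest located minimum, by 4.2 kcal/mol. Last, in electronic energy in the gas phase, the change from B3LYP-D3(BJ)/def2-SVP to PBE0-D3(BJ)/def2-TZVP//B3LYP-D3(BJ)/def2-SVP lowers the barrier, counted from the reactant at its lowest located minimum, by 3.6 kcal/mol.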